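Take the reactant, `COC(=O)O[C:2]([CH2:4][CH2:1][CH:8]=[CH2:9])=[CH2:7]`, and look at what sits on its carbons. Six of them take part: C7, C2 and C4 in one stretch, C9, C8 and C1 in the other. C2 bears an oxygen, and that oxygen carries a methoxycarbonyl group. C7 is the methylene end of the double bond to C2, and C9 is the methylene end of the double bond to C8. C4 and C1 are the two methylene groups of the chain that links C2 to C8, and they are bonded to each other.

What has to change? Follow the reaction, `COC(=O)O[C:2]([CH2:4][CH2:1][CH:8]=[CH2:9])=[CH2:7]>>COC(=O)O[C:2](=[CH2:4])[CH2:7][CH2:9][CH:8]=[CH2:1]`. C9-C7 forms and C1-C4 breaks. C8-C1 rises to a double bond, and C4-C2 rises to a double bond. C9-C8 drops to a single bond, and C2-C7 drops to a single bond. So you have one bond forming, one bond breaking and two double bonds shifting along the chain. Now compare the two sides. The product, `C=CCCC(=C)OC(=O)OC`, has the same plain structure as the reactant. Only the labels differ: in the product C2 has its double bond to C4, and C7 is part of the chain.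

Where, then, is the fork? The bonds give you none, for both paths make and break exactly the same ones. The paths go by the name of a shape. The reacting atoms form a ring of six atoms at the transition state, a boat on one path and a chair on the other.

What should you expect from the structures alone? The forecaster pictured C2 and C8 directly across from each other in the boat, and it reasoned that their developing pi systems would repel. It reasoned that the hydrogens on the end carbons would be eclipsed there as well. The forecaster thought that the chair would avoid both problems. The forecaster argued that the oxygen on C2 would help both shapes equally. It thought that the ester group should be a spectator and that nothing in the open chain would force the boat. The forecaster expected that the chair path would have the lower barrier, and it judged that the gap would be of the size an open-chain system should show.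

Barriers are counted from the reactant at its lowest located minimum; unless something else is named they are given in electronic energy, in the gas phase, at ωB97M-V/def2-TZVP//B3LYP-D3(BJ)/def2-SVP. The ordering of the two paths: the blind forecast that the chair path would have the lower barrier holds: the barrier in electronic energy above the reactant at its lowest located minimum at ωB97M-V/def2-TZVP//B3LYP-D3(BJ)/def2-SVP in the gas phase on the boat path, 45.1 kcal/mol, is higher than that on the chair path, 37.8 kcal/mol. The blind forecast of 6.0 kcal/mol for the gap by which the chair path would lie below the other, both barriers taken in electronic energy above the reactant at its lowest located minimum at ωB97M-V/def2-TZVP//B3LYP-D3(BJ)/def2-SVP in the gas phase, came out 1.3 kcal/mol too small, which counts as a hit.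

Put as a single figure, the barrier in electronic energy above the reactant at its lowest located minimum at ωB97M-V/def2-TZVP//B3LYP-D3(BJ)/def2-SVP in the gas phase of the boat path lies 7.3 kcal/mol above that of the chair path. In the comparison of the two, the chair path is favoured over the boat path, of the paths computed. And what do the two sides of the reaction give? The reaction energy in electronic energy between the separate, relaxed molecules of the two sides at ωB97M-V/def2-TZVP//B3LYP-D3(BJ)/def2-SVP in the gas phase on the chair path, 0.0 kcal/mol, and that on the boat path, 0.0 kcal/mol, are about the same.

Next, look inside the transition states. Each one holds the same six carbons and the same group on C2. How do they compare? The bond orders are of Wiberg's kind, in the IAO basis and the charges are IAO charges, at B3LYP-D3(BJ)/def2-SVP. Where on the path does each transition state stand? The transition state is central in both paths. Now take the two bonds that form and break, along with the charges on C9, C1 and C4. The two paths are about the same in the mean share of their change in bond order that the two forming and breaking bonds have made, the charge on C9, the charge on C1 and the charge on C4, all at the transition state.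

What differs between the paths? Begin with the synchronicity: the synchronicity at the boat transition state, 0.90, is smaller than that at the chair transition state, 0.96. Then comes C7, the methylene end that starts out double-bonded to C2: the charge on C7 at the boat transition state, -0.30 e, is more negative than that at the chair transition state, -0.27 e.

One more pair of barriers belongs here: the barrier in electronic energy above the reactant at its lowest located minimum at B3LYP-D3(BJ)/def2-SVP in the gas phase on the chair path, 33.4 kcal/mol, is lower than that on the boat path, 39.5 kcal/mol.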